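The forecaster could see the two drawn structures, the bonds that change, the method and the medium; it could see no energy, no length and no bond order from the calculation. The open reactant is `C[C:4](=[C:2]=O)/[C:3](C)=[CH:9]/C` and the cyclic product is `C[C:4]1=[C:3](C)[CH:9](C)[C:2]1=O`. In the reactant C2 carries the oxygen and is doubly bonded to C4, C4 is joined to C3 by a single bond, and C3 is doubly bonded to C9. Methyl groups stand on C4, on C3 and on C9. In the product these four carbons make up a four-membered ring. The bond C9-C2 forms. The bond C4-C2 drops to a single bond, C4-C3 rises to a double bond, and C3-C9 drops to a single bond. The oxygen stays doubly bonded to C2 on both sides of the arrow.

The forecaster reasoned that this is a four-electron electrocyclic closure in which one bond forms and none is wholly given up. It thought that the methyl group on the attacking end should help the closure somewhat. It reasoned that the methyl groups on the two inner carbons would make the reactant a little less stable in the arrangement needed for closure, so that the apparent barrier should come down slightly. The forecaster saw no strongly electron-pushing or electron-pulling group, so it expected an ordinary pericyclic barrier. It also expected ring and open chain to lie close in energy, which should keep the barrier of closure somewhat under that of the reverse opening. For the geometry, the forecaster expected the new bond at the saddle point to be still stretched beyond a normal single bond yet already within bonding reach. It reasoned that the new bond would then be about midway in its development and that the double bonds would have partly shifted, so the transition state should be central.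

What does the saddle point look like in the calculation? The reacting atoms form a ring of four atoms there, and the path runs in one stage. The calculation gives C9-C2 measuring 2.13 Å at the transition state, against C9-C2 measuring 1.56 Å at the product end of the path. The stationary point has a single imaginary frequency of 531i cm-1. For the electronic description, charges are IAO charges and bond orders are Wiberg bond orders in the IAO basis, at B3LYP-D3(BJ)/def2-SVP. The calculation finds a bond order of 0.41 for C9-C2 at the transition state, and C9-C2 has made 42% of its change in bond order. Around the remainder of the ring it gives a bond order of 1.34 for C4-C2, a bond order of 1.34 for C4-C3 and a bond order of 1.33 for C3-C9. The two carbons that join start out as C2 with a charge of 0.41 e at the reactant end of the path and C9 with a charge of -0.16 e. At the saddle point the calculation shows C2 with a charge of 0.37 e at the transition state and C9 with a charge of -0.21 e.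

How high is the climb? For the energies, the level is M06-2X/def2-TZVP//B3LYP-D3(BJ)/def2-SVP in the gas phase and the energies are given in electronic energy, unless something else is named; a barrier is counted from the minimum at the reactant end of the path. The calculation gives a barrier of 24.5 kcal/mol in electronic energy above the minimum at the reactant end of the path at M06-2X/def2-TZVP//B3LYP-D3(BJ)/def2-SVP in the gas phase. Across the whole step it gives a reaction energy of -5.5 kcal/mol in electronic energy between the minima at the two ends of the path at M06-2X/def2-TZVP//B3LYP-D3(BJ)/def2-SVP in the gas phase. At this level and between these minima, the ring lies further below the open chain than the forecaster's guess of close energies suggested.

The guesses can now be taken one by one. On the height of the climb, the blind forecast of 24.0 kcal/mol for the barrier in electronic energy above the minimum at the reactant end of the path at M06-2X/def2-TZVP//B3LYP-D3(BJ)/def2-SVP in the gas phase came out 0.5 kcal/mol too low, which counts as a hit. On the length of the new bond, the blind forecast of 2.15 Å for C9-C2 at the transition state came out 0.02 Å too long, which counts as a hit. On the place of the saddle point along the path, the blind forecast that the transition state would be central holds: this is a central transition state.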